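We start with the groups at the reacting atoms in `C/[C:1](C(=O)C(F)(F)F)=[S+:3]\[O-:7].CC(=O)[C:9]#[CH:8]>>CC(=O)[C:9]1=[CH:8][O:7][S:3][C@:1]1(C)C(=O)C(F)(F)F`. On the left-hand partner, C1 carries a methyl group and a trifluoroacetyl group and is double-bonded to S3. S3 bears the positive formal charge, and O7, attached to it, bears the negative one. On the alkyne, C9 carries an acetyl group and C8 carries a hydrogen.

The step drawn here, read from left to right, is a 1,3-dipolar cycloaddition of a sulfine (a thiocarbonyl oxide) to an alkyne. This sulfine has two forms, and this step starts from the one with the larger group on carbon across from the oxygen; its barrier and reaction energy count from that form alone.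

Two bonds form, C1-C9 and O7-C8, and the product contains a ring of five atoms: C1, C9, C8, O7 and S3. C1-S3 drops to a single bond, and C8-C9 drops from a triple to a double bond. How high is the saddle point between these two ends? And when two colleagues quote different barriers for this one saddle point, what has changed between their numbers?

We need a convention for a start: unless the sentence names something else, read every energy as electronic energy at ωB97M-V/def2-TZVP on geometries from B3LYP-D3(BJ)/def2-SVP in the gas phase and every barrier as measured from the separated molecules. We begin with the bare electronic energy and find a 20.5 kcal/mol barrier at ωB97M-V/def2-TZVP//B3LYP-D3(BJ)/def2-SVP in the gas phase, in electronic energy, above the separated molecules.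

Now we go through the kinds of energy, one at a time. Zero-point energy is the vibrational energy that a molecule keeps even at absolute zero. With that term in the count, the calculation has a 21.6 kcal/mol barrier at ωB97M-V/def2-TZVP//B3LYP-D3(BJ)/def2-SVP in the gas phase, in electronic energy with zero-point energy, above the separated molecules. For enthalpy we get a 21.0 kcal/mol barrier at ωB97M-V/def2-TZVP//B3LYP-D3(BJ)/def2-SVP in the gas phase, in enthalpy, above the separated molecules. Free energy opens with a 35.4 kcal/mol barrier at ωB97M-V/def2-TZVP//B3LYP-D3(BJ)/def2-SVP in the gas phase, in free energy (harmonic, 1 atm), above the separated molecules. Passing to the Grimme treatment of the low modes, we have a 35.9 kcal/mol barrier at ωB97M-V/def2-TZVP//B3LYP-D3(BJ)/def2-SVP in the gas phase, in free energy (low modes after Grimme, 1 atm), above the separated molecules. Then we change the standard state and arrive at a 34.0 kcal/mol barrier at ωB97M-V/def2-TZVP//B3LYP-D3(BJ)/def2-SVP in the gas phase, in free energy (low modes after Grimme, 1 M), above the separated molecules. The harmonic counterpart is a 33.5 kcal/mol barrier at ωB97M-V/def2-TZVP//B3LYP-D3(BJ)/def2-SVP in the gas phase, in free energy (harmonic, 1 M), above the separated molecules.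

Next we keep the geometries and change the method. Level after level on the same structures (the saddle point and the minima on both sides, from B3LYP-D3(BJ)/def2-SVP), the barrier in electronic energy above the separated molecules in the gas phase reads 9.3 kcal/mol at B3LYP-D3(BJ)/def2-SVP, 12.6 kcal/mol at M06-2X/6-31G(d), 20.7 kcal/mol at M06-2X/def2-TZVP, 16.8 kcal/mol at PBE0-D3(BJ)/def2-TZVP and 20.5 kcal/mol at ωB97M-V/def2-TZVP. Now we take each method against the level of the geometry. From B3LYP-D3(BJ)/def2-SVP to M06-2X/6-31G(d)//B3LYP-D3(BJ)/def2-SVP the barrier, counted from the separated molecules, rises by 3.3 kcal/mol; both barriers are in electronic energy in the gas phase. Keeping that same reference, from B3LYP-D3(BJ)/def2-SVP to M06-2X/def2-TZVP//B3LYP-D3(BJ)/def2-SVP the barrier, counted from the separated molecules, rises by 11.4 kcal/mol; both barriers are in electronic energy in the gas phase. For the third method on our board, from B3LYP-D3(BJ)/def2-SVP to PBE0-D3(BJ)/def2-TZVP//B3LYP-D3(BJ)/def2-SVP the barrier, counted from the separated molecules, rises by 7.5 kcal/mol; both barriers are in electronic energy in the gas phase.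

Where does the step lead? It ends with a reaction energy of -57.2 kcal/mol at B3LYP-D3(BJ)/def2-SVP in the gas phase, in electronic energy, between the minima at the two ends of the path. The calculation also gives a reaction energy of -49.4 kcal/mol at ωB97M-V/def2-TZVP//B3LYP-D3(BJ)/def2-SVP in the gas phase, in electronic energy, between the minima at the two ends of the path.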